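I start with the ring in which the bonds change: at the saddle point the reacting atoms form a ring of five, and I read them off the step `C[S:5][O:4][C@H:6](CC#N)[C:2]#[CH:1]>>C[S@:5]([CH:1]=[C:2]=[CH:6]CC#N)=[O:4]`. They are C1, C2, C6, O4 and S5.

The step drawn here, read from left to right, is a [2,3]-sigmatropic rearrangement of a propargylic sulfenate to an allenyl sulfoxide.

On the left, S5 carries a methyl group and is joined to O4. O4 is joined to C6. C6 holds a hydrogen, a methylene bearing the cyano group, and C2. C2 is triple-bonded to the terminal carbon C1. On the right, S5 is joined to C1 and double-bonded to O4, and C1, C2 and C6 make up the allenyl unit. Good. I write down the changes. C1-S5 forms. C6-O4 breaks. C2-C6 rises to a double bond. O4-S5 rises to a double bond. C1-C2 is drawn triple on the left and double on the right.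

Now the geometry. The saddle point and the minima on both sides were optimised at B3LYP-D3(BJ)/def2-SVP in gas phase. Every other level here is a single point on those geometries. Two questions stay open. How high is the barrier at the geometry's own level? How far does the number shift at the other levels?

Unless something else is named, an energy here is an electronic energy at B3LYP-D3(BJ)/def2-SVP in the gas phase and a barrier is counted from the reactant at its lowest located minimum. For this step the calculation gives a barrier that comes to 21.4 kcal/mol above the reactant at its lowest located minimum, in electronic energy at B3LYP-D3(BJ)/def2-SVP in the gas phase. Between the two ends of the step I note a reaction energy that comes to 6.9 kcal/mol between the reactant and the product, each at its lowest located minimum, in electronic energy at B3LYP-D3(BJ)/def2-SVP in the gas phase.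

The next level keeps the functional and takes another basis set: B3LYP-D3(BJ)/6-31G(d). What does the saddle point cost there? The single points supply a barrier that comes to 19.7 kcal/mol above the reactant at its lowest located minimum, in electronic energy at B3LYP-D3(BJ)/6-31G(d)//B3LYP-D3(BJ)/def2-SVP in the gas phase. For the two ends I write down a reaction energy that comes to 2.8 kcal/mol between the reactant and the product, each at its lowest located minimum, in electronic energy at B3LYP-D3(BJ)/6-31G(d)//B3LYP-D3(BJ)/def2-SVP in the gas phase. With B3LYP-D3(BJ)/def2-SVP as the reference, B3LYP-D3(BJ)/6-31G(d)//B3LYP-D3(BJ)/def2-SVP gives a barrier, counted from the reactant at its lowest located minimum, that is 1.7 kcal/mol lower, in electronic energy in the gas phase.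

The last level has another functional and another basis set. How high is the saddle point there? I take a barrier that comes to 24.8 kcal/mol above the reactant at its lowest located minimum, in electronic energy at M06-2X/def2-TZVP//B3LYP-D3(BJ)/def2-SVP in the gas phase. For the two ends I note a reaction energy that comes to -0.1 kcal/mol between the reactant and the product, each at its lowest located minimum, in electronic energy at M06-2X/def2-TZVP//B3LYP-D3(BJ)/def2-SVP in the gas phase. With B3LYP-D3(BJ)/def2-SVP as the reference, M06-2X/def2-TZVP//B3LYP-D3(BJ)/def2-SVP gives a barrier, counted from the reactant at its lowest located minimum, that is 3.4 kcal/mol higher, in electronic energy in the gas phase.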